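`C/[N+:9]([CH2-:6])=[CH:2]\C#N.C[CH:8]=[CH2:4]>>C[N:9]1[CH2:6][C@@H:8](C)[CH2:4][C@@H:2]1C#N`

`C/[N+:9]([CH2-:6])=[CH:2]\C#N.CC(=O)O[CH:8]=[CH2:4]>>CC(=O)O[C@@H:8]1[CH2:6][N:9](C)[C@@H:2](C#N)[CH2:4]1`

Taken from left to right as drawn, each of the two reactions is a 1,3-dipolar cycloaddition of an azomethine ylide to an alkene.

One group separates the two reactions: C8 of the alkene carries a methyl group in the methyl member and an acetoxy group, attached through its single-bonded ester oxygen, in the acetoxy member. The left-hand side of each reaction holds two separate molecules. One is the azomethine ylide, common to both members. Its N9 carries a formal positive charge, a methyl group, a double bond to C2 and a single bond to C6, the methylene carbon with the formal negative charge; C2 bears a cyano group. The other molecule is the alkene, whose C4 is the unsubstituted methylene end and whose C8 is the substituted end: propene in the methyl member, vinyl acetate in the acetoxy member. The right-hand side of each reaction holds one molecule, a pyrrolidine whose five-membered ring runs through N9, C2, C4, C8 and C6. In both reactions, two bonds form, C2-C4 and C6-C8. C4-C8 drops to a single bond, the ylide's carbon-nitrogen double bond is replaced by a single bond, and both formal charges are gone. On each side of each reaction, the changed group sits directly on C8, an atom of the new C6-C8 bond.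

Right-hand side less left-hand side, taken between the separate, relaxed molecules of the two sides: that is either member's reaction energy; lower means more negative or less positive, and a lower member is named only where the two differ by more than 1.0 kcal/mol; the structures of reactants and products were optimised once, at B3LYP-D3(BJ)/def2-SVP, and both levels use them; the reaction energies compared are electronic ones, for the gas phase.

The reaction energies at B3LYP-D3(BJ)/def2-SVP are -56.7 kcal/mol (the methyl member) and -57.6 kcal/mol (the acetoxy member): a difference of 0.9 kcal/mol, too close to call.

Taken at ωB97M-V/def2-TZVP, the reaction energy is -64.1 kcal/mol in the methyl member's case and -66.2 kcal/mol in the acetoxy member's: a difference of 2.1 kcal/mol, and the acetoxy member lies lower.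

The acetoxy member's reaction energy less the methyl member's equals the energy of an exchange on paper, in which the acetoxy member's reaction runs forwards and the methyl member's backwards.

From B3LYP-D3(BJ)/def2-SVP to ωB97M-V/def2-TZVP, -7.4 kcal/mol is the shift of the methyl member's reaction energy and -8.6 kcal/mol that of the acetoxy member's; that takes the difference from -0.9 kcal/mol to -2.1 kcal/mol: a change of 1.2 kcal/mol.

In this class, where 603 pairs of 487 reactions are counted, signs aside, the median is 6.5 kcal/mol for a reaction energy's shift and 0.8 kcal/mol for a difference's change, and 1.4 kcal/mol bounds the change in eight pairs out of ten; of 488 pairs with a lower member at B3LYP-D3(BJ)/def2-SVP, that member is still the lower at ωB97M-V/def2-TZVP in 442, the other one in 2, and the call is too close in 44; the pairs counted for the class include this pair.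

If a further pair from the class is to be judged, the difference at B3LYP-D3(BJ)/def2-SVP is kept as the estimate at ωB97M-V/def2-TZVP, with 1.4 kcal/mol either way covering eight cases out of ten; of the 488 ranked pairs the ranking survives in 442; one reaction energy alone shifts by 6.5 kcal/mol in the median, at least double the 0.8 kcal/mol of a difference; the accuracy of either level is not what these counts test.

For this pair the rule is off by 1.2 kcal/mol, a miss within the 1.4 kcal/mol that covers eight pairs in ten; the call is too close at B3LYP-D3(BJ)/def2-SVP; at ωB97M-V/def2-TZVP the lower reaction energy belongs to the acetoxy member.

How often such an estimate holds was counted on some computed cases of the class; for further cases it may hold less often.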